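The bonds to be made and broken are read from the labelled reaction `C[C:1](=[O:3])[O:7][CH2:9][CH2:4]C(F)(F)F>>C[C:1]([OH:3])=[O:7].FC(F)(F)[CH:4]=[CH2:9]`: H4-O3 is made, while H4-C4 and C9-O7 are broken. As drawn, from left to right, this step is an ester pyrolysis (syn elimination of an acid from a carboxylic or carbonic ester). The reactant `C[C:1](=[O:3])[O:7][CH2:9][CH2:4]C(F)(F)F` is a single molecule, an acetate ester whose alkoxy part is a chain of three carbon atoms ending in a trifluoromethyl group. C1 is the carbonyl carbon: it bears a methyl group, the doubly bonded O3 and the singly bonded O7. O7 links C1 to C9, a methylene carbon that is also bonded to C4. C4 is likewise a methylene carbon; it bears the trifluoromethyl group, and one of its two hydrogens is H4. None of the three drawn molecules carries a formal charge. The methyl group and the trifluoromethyl group stay attached to C1 and C4 throughout, and no bond inside either group changes. At the saddle point the reacting atoms H4, O3, C1, O7, C9 and C4 form a ring of six atoms. H4 passes from carbon to oxygen: the H4-C4 bond breaks and the H4-O3 bond forms. The C9-O7 bond breaks, which parts the chain from the acyl oxygen and gives two molecules from one. O7-C1 rises to a double bond and C1-O3 drops to a single bond, and in the acid `C[C:1](=[O:7])[OH:3]` O3 bears the former H4. C4-C9 rises to a double bond, and in the alkene `[CH2:9]=[CH:4]C(F)(F)F` C4 bears the trifluoromethyl group and one hydrogen, while C9 bears two hydrogens. In this class one molecule passes through the saddle point; level, geometries and harmonic frequencies: B3LYP-D3(BJ)/def2-SVP, gas phase; both barriers count from the reactant at its lowest located minimum. The energy that vibrations keep at absolute zero, the zero-point energy, differs between starting point and saddle point: that difference is added. This reaction's barrier: 46.7 kcal/mol in electronic energy, 42.0 kcal/mol with zero-point energy; the correction is -4.7 kcal/mol. 208 reactions of the class are counted: their median correction is -4.7 kcal/mol, and four of five run from -5.1 kcal/mol to -4.2 kcal/mol. Among these reactions a correction of -4.7 kcal/mol brought the electronic barrier to the one with zero-point energy, within a margin of 0.5 kcal/mol, in at least four cases in five. Here: 46.7 kcal/mol less 4.7 kcal/mol leaves 42.0 kcal/mol, against 42.0 kcal/mol computed: 0.0 kcal/mol apart, inside the margin.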